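Which bonds have to be broken and made in the step `CC[n:1]1[n:6][c:5](-c2ccc(C(C)=O)cc2)[o:9][c:8]1=O>>CC[N-:1][N+:6]#[C:5]c1ccc(C(C)=O)cc1.O=[C:8]=[O:9]`, and what does its barrier come to?

The step drawn here, read from left to right, is a loss of carbon dioxide from a 1,3,4-oxadiazol-2(3H)-one to a nitrile imine.

C5-O9 and N1-C8 are the two bonds that break, and no bond forms between atoms that are apart in the reactant. The reactant is built on a five-membered ring that runs N1, N6, C5, O9, C8 and back to N1. N1 carries an ethyl group. C5 carries a phenyl ring with an acetyl group in the para position. C8 carries a carbonyl oxygen outside the ring, and its other two partners in the reactant are N1 and O9. The reactant as drawn has no formal charges. Cutting the ring at the two named bonds divides it into two fragments. One holds C8, O9 and the carbonyl oxygen, and it is carbon dioxide, in which C8-O9 rises to a double bond and C8 has only the two oxygens as partners. The other fragment holds N1, N6 and C5 as an open chain, and it is the nitrile imine. C5-N6 is drawn as a triple bond in this chain. N6 bears a formal positive charge and N1 a formal negative charge, and the product as a whole is neutral. C5 has two partners in this product, N6 and the phenyl ring.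

Every structure stays as optimised in the gas phase; a solvent model changes the energy alone; the level is B3LYP-D3(BJ)/def2-SVP throughout, and the kind of energy is electronic; a barrier is counted from the reactant at its lowest located minimum. This step has a barrier of 51.3 kcal/mol in a conductor-like polarizable continuum model of acetonitrile and one of 51.9 kcal/mol in the SMD (solvation model based on density) continuum model of acetonitrile; the shift with the change of model is +0.6 kcal/mol. Taking the 111 counted steps of the class together, eight of ten shifts lie from +0.2 kcal/mol to +0.8 kcal/mol, around a median of +0.5 kcal/mol; this step belongs to those counted and lies within that span. When a further step of the class is taken up, its barrier in the conductor-like model of acetonitrile plus 0.5 kcal/mol stands for the one in the SMD model of acetonitrile; the margin that goes with the estimate is 0.3 kcal/mol, the farthest that the span runs from its median; what the margin covers is the shift's spread among the counted steps, not a model's error; with 0.3 kcal/mol of margin on 0.5 kcal/mol, eight cases of ten share the sign of the shift, while its size runs from +0.2 kcal/mol to +0.8 kcal/mol. For the step at hand, 51.3 kcal/mol plus 0.5 kcal/mol gives 51.8 kcal/mol; the calculation in the SMD model of acetonitrile gives 51.9 kcal/mol, a distance of 0.1 kcal/mol, inside the margin; had nothing been added, 0.6 kcal/mol would lie between the two.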